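Let us start from what is drawn. The hydroxy member is `C[C:7](C)=[C:1](O)[C:5](N)=[O:2]`, the methyl member `C[C:1]([C:5](N)=[O:2])=[C:7](C)C`. In both, C7 carries two methyl groups, C5 carries the amino group and the carbonyl oxygen O2, and C1 sits between C7 and C5. C7-O2 forms, and the ring that closes has four atoms: C7, C1, C5 and O2. C1-C7 drops to a single bond, C1-C5 rises to a double bond, and C5-O2 drops to a single bond. For the hydroxy member the whole step reads `C[C:7](C)=[C:1](O)[C:5](N)=[O:2]>>C[C:7]1(C)[O:2][C:5](N)=[C:1]1O`.

The one change is the group on C1. C1 takes part in two of the bonds that change, yet it is neither end of the new bond.

What would we expect from the structures alone? The forecaster reasoned that a group on this inner carbon should act mostly through the reactant. It pictured the hydroxyl hydrogen leaning toward O2 and the hydroxyl lone pair conjugating with the amide and alkene, mistakenly in the case of the amide, which is only cross-conjugated with that lone pair. The forecaster thought that both contacts would steady the reactant, and that both would weaken as O2 swings toward C7. The methyl reactant was expected to have no such extra hold. Any help from the hydroxy group to positive character at C7 was judged by the forecaster to be weak.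

Now we need energies, and one convention for them: unless something else is named, an energy here is an electronic energy at ωB97M-V/def2-TZVP on geometries from B3LYP-D3(BJ)/def2-SVP in the gas phase, and a barrier is counted from the minimum at the reactant end of the path. On the two barriers side by side, the blind forecast that the methyl member would have the lower barrier holds: the barrier in electronic energy above the minimum at the reactant end of the path at ωB97M-V/def2-TZVP//B3LYP-D3(BJ)/def2-SVP in the gas phase for the methyl member, 52.0 kcal/mol, is lower than that for the hydroxy member, 60.7 kcal/mol. The calculation gives the step from one member to the other directly: the barrier in electronic energy above the minimum at the reactant end of the path at ωB97M-V/def2-TZVP//B3LYP-D3(BJ)/def2-SVP in the gas phase of the hydroxy member lies 8.7 kcal/mol above that of the methyl member. On the size of it, the blind forecast of 2.0 kcal/mol for the gap by which the methyl member would lie below the other, both barriers taken in electronic energy above the minimum at the reactant end of the path at ωB97M-V/def2-TZVP//B3LYP-D3(BJ)/def2-SVP in the gas phase, came out 6.7 kcal/mol too small.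

Next we look at the two transition states, beginning with the new bond. A word on terms: by bond order is meant the Wiberg bond order in the IAO basis, at B3LYP-D3(BJ)/def2-SVP. For C7-O2 the calculation finds that the two members are about the same in the C7-O2 distance and the share of its change in bond order that C7-O2 has made, all at the transition state. As for the place on the path, the transition state is central in both members.

That leaves the far end of the step, where the calculation finds that the reaction energy in electronic energy between the minima at the two ends of the path at ωB97M-V/def2-TZVP//B3LYP-D3(BJ)/def2-SVP in the gas phase for the hydroxy member, 38.9 kcal/mol, is higher than that for the methyl member, 29.4 kcal/mol.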